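The forecaster could see the drawn structures, the bonds that change, the level of theory and the medium; it could see no number of the calculation. The reactant is `O=[CH:8]CO[CH:5]=[CH2:3]`, an open chain in which an aldehyde carbon, C8, bears the hydrogen H8, and a methylene group and an ether oxygen tie C8 to the vinyl carbon C5, whose neighbour C3 is the chain's terminal carbon. The product is `O=[C:8]1CO[C@@H:5]1[CH3:3]`, a four-membered ring that holds the ether oxygen and a ketone carbon, with a methyl group on C5. Between the two drawings C8-H8 breaks, C3-H8 forms, and C5-C8 forms, which closes the ring. C3-C5 drops to a single bond.

The forecaster pictured one cyclic transfer in which the hydrogen would sit between two carbons. It reasoned that building a small ring with a ketone in it should be costly. The forecaster argued that the enol ether oxygen would give up its conjugation with the vinyl group. It thought that handing a hydrogen from carbon to carbon, with no heteroatom to receive it, should add to the cost, so a barrier of considerable height was expected. The forecaster assumed that the product would stand above the reactant, and it concluded that the transition state should be late. The forecaster therefore expected both bonds to the hydrogen to be stretched beyond ordinary values, and it expected C3-H8 to be slightly the shorter of the two.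

Now the geometry of the saddle point. The reacting atoms H8, C8, C5 and C3 form a ring of four atoms there. In the reactant the calculation gives C8-H8 measuring 1.12 Å in the reactant as the data set optimised it. At the saddle point it gives lengths of 1.30 Å for C8-H8 and 1.53 Å for C3-H8 and 1.84 Å for C5-C8 at the transition state. On the two bonds to the hydrogen: C3-H8 at the transition state, 1.53 Å, is longer than C8-H8, 1.30 Å. The forecaster's guess that C3-H8 would be slightly the shorter of the two does not hold. For the product the calculation gives C3-H8 measuring 1.10 Å in the product as the data set optimised it and C5-C8 measuring 1.54 Å. The motion at the saddle point has a single imaginary frequency of 1296i cm-1.

How far has each bond changed at the saddle point? A word on the quantities used: charges are IAO charges and bond orders are Wiberg bond orders in the IAO basis, at B3LYP-D3(BJ)/def2-SVP on the data set's geometries. The calculation gives C8-H8 with a bond order of 0.53 at the transition state, C3-H8 with a bond order of 0.32 and C5-C8 with a bond order of 0.55. The former double bond appears as C3-C5 with a bond order of 1.20. In shares of the whole change, C8-H8 has made 41% of its change in bond order, and C3-H8 has made 34% of its change in bond order. For the ring-closing bond, C5-C8 has made 59% of its change in bond order. On the average of these: the three forming and breaking bonds have made 44% of their change in bond order on average. The transferred hydrogen appears as H8 with a charge of 0.10 e in the reactant as the data set optimised it and as H8 with a charge of 0.09 e at the transition state.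

The question of height comes next, and it needs a convention: barriers are counted from the reactant as the data set optimised it; unless something else is named they are given in electronic energy, in the gas phase, at B97-D3/def2-mSVP. Bond orders, charges and any energy named at B3LYP-D3(BJ)/def2-SVP are ours, on the geometries of the data set of Grambow, Pattanaik and Green; the energies at B97-D3/def2-mSVP are that set's own; it checked that the motion of the imaginary mode fits the bonds that change, and it reports no path followed down from the saddle point. The data set lists this step in the opposite direction: the side told here as the reactant is the one that it lists as the product, and the barrier told here is counted from the data set's own energies of the saddle point and of that side. The calculation gives a barrier in electronic energy at B97-D3/def2-mSVP in the gas phase (above the reactant as the data set optimised it) that comes to 67.0 kcal/mol. On the same geometries it gives a barrier in electronic energy at B3LYP-D3(BJ)/def2-SVP//B97-D3/def2-mSVP in the gas phase (above the reactant as the data set optimised it) that comes to 72.5 kcal/mol. Between the two sides it gives a reaction energy of -7.0 kcal/mol in electronic energy at B97-D3/def2-mSVP in the gas phase (between the two sides as the data set optimised them). The forecaster's assumption that the product would stand above the reactant does not hold at this level. The way back has a reverse barrier of 74.0 kcal/mol in electronic energy at B97-D3/def2-mSVP in the gas phase (above the product as the data set optimised it).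

The verdicts can be taken item by item. On the barrier: the blind forecast of 45.0 kcal/mol for the barrier in electronic energy at B97-D3/def2-mSVP in the gas phase (above the reactant as the data set optimised it) lies 22.0 kcal/mol under the calculated value. On the breaking bond to hydrogen: the blind forecast of 1.42 Å for C8-H8 at the transition state is 0.12 Å longer than the calculated value and counts as a hit. On the forming bond to hydrogen: the forecast of 1.38 Å for C3-H8 is 0.15 Å shorter than the calculated value and counts as a hit. On the position of the saddle point: the blind forecast that the transition state would be late does not hold: the saddle point is central.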